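Which bonds have to be made and broken in `N#Cc1cccc([C:1]([CH:9]=[CH2:2])=[N+:4]=[N-:5])c1>>N#Cc1cccc([C:1]2=[CH:9][CH2:2][N:5]=[N:4]2)c1`?

The step drawn here, read from left to right, is a 1,5-electrocyclisation of a vinyldiazo compound to a 3H-pyrazole.

One new bond has to be made, C2-N5, and no pair of bonded atoms comes apart. Let us take the remaining changes in the drawing one at a time. C2-C9, the double bond of the vinyl group, drops to a single bond. C9-C1, a single bond in the reactant, rises to a double bond. The double bond from the diazo carbon to the inner nitrogen is drawn as a single bond in the product.

Now look at what each molecule is. The reactant has an open-chain vinyldiazo unit, and its diazo group carries formal charges: plus on N4, minus on N5. The product is drawn with no formal charges at all. It holds a five-membered ring of three carbons and two nitrogens, and this ring has two double bonds as drawn, one between carbons and one between nitrogens.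

At the reacting atoms, C2 is the methylene end of the vinyl group, and it becomes the one saturated carbon of the new ring. N5 is the terminal nitrogen and bears no substituent. C9 carries one hydrogen. C1 bears a phenyl ring, and a cyano group stands on that ring meta to C1.

Geometries, harmonic frequencies and energies are all computed at B3LYP-D3(BJ)/def2-SVP in the gas phase; in this class one molecule becomes another; both reaction energies are taken between the reactant and the product, each at its lowest located minimum, the reactant side's energy being taken off the product side's; each species counts as an ideal gas at 1 atm, 298.15 K. The correction of this step is +2.4 kcal/mol: its reaction energy is -8.6 kcal/mol in electronic energy and -6.2 kcal/mol in free energy. By itself the entropy term is +2.0 kcal/mol: no molecule is gained or lost, so little free motion is traded for vibration or back; zero-point energy and thermal enthalpy make up the other +0.4 kcal/mol of the correction. Across all classes, over 14,077 computed steps in which one molecule becomes another (none larger than 26 non-hydrogen atoms), 0.0 kcal/mol is the median correction, and from -1.7 kcal/mol to +2.8 kcal/mol lie four in five; a step of an unknown class can go by its electronic reaction energy alone, give or take 2.8 kcal/mol. Within the class, over 97 counted steps, the correction has its median at +1.8 kcal/mol; +1.0 kcal/mol to +2.4 kcal/mol holds four of five; the step told here stands at the upper end of that range. The reaction energy in free energy of a further step of this class is estimated by its electronic reaction energy plus 1.8 kcal/mol, the margin being 0.8 kcal/mol, as far as that range reaches from the median; such a margin covers the correction alone and says nothing of how accurate either reaction energy is. Here the rule by the count of molecules leaves -8.6 kcal/mol as it stands, and the calculation gives -6.2 kcal/mol: a gap of 2.4 kcal/mol, inside that rule's margin of 2.8 kcal/mol. The class's rule, worked likewise: -8.6 kcal/mol plus 1.8 kcal/mol gives -6.8 kcal/mol, 0.6 kcal/mol from the computed -6.2 kcal/mol, inside the class's margin of 0.8 kcal/mol; of the two the class's rule lands nearer.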